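Which bonds have to be made and broken in `[CH2:3]=[S+:2][O-:6].C[C:8]#[CH:1]>>C[C:8]1=[CH:1][CH2:3][S:2][O:6]1`?

As drawn, from left to right, this step is a 1,3-dipolar cycloaddition of a sulfine (a thiocarbonyl oxide) to an alkyne. Two bonds are new on the product side, C3-C1 and O6-C8, and no bond is gone outright. On the left stands the sulfine `[CH2:3]=[S+:2][O-:6]`: C3 is a methylene end, double-bonded to S2, which carries the formal positive charge, and S2 is singly bonded to O6, which carries the formal negative charge. Its partner is propyne, `[CH:1]#[C:8]C`, whose triple bond joins C1, bearing one hydrogen, to C8, bearing the methyl group. On the right stands `C[C:8]1=[CH:1][CH2:3][S:2][O:6]1`, an uncharged ring of five atoms running C8, C1, C3, S2, O6 and back to C8. C3-S2 drops to a single bond, and C1-C8 drops to a double bond. The formal charges on S2 and O6 are gone on the product side.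

Reaction energies are differences between the separate, relaxed molecules of the two sides; only the level of the energy changes: the geometries are those of B3LYP-D3(BJ)/def2-SVP; the energies are electronic, in the gas phase. This step's reaction energy is -66.3 kcal/mol at B3LYP-D3(BJ)/def2-SVP and -53.4 kcal/mol at ωB97M-V/def2-TZVP, a shift of +12.9 kcal/mol. Over 679 counted steps of this class, the same change of level shifts the reaction energy by +11.6 kcal/mol in the median, by +9.0 kcal/mol to +13.7 kcal/mol in eight of ten; this step, one of those counted, lies inside that span. For a further step of this class, the reaction energy at ωB97M-V/def2-TZVP is estimated as the one at B3LYP-D3(BJ)/def2-SVP plus 11.6 kcal/mol, with a margin of 2.6 kcal/mol, that span's farthest reach from its median; the margin tells how well the one level can stand in for the other in this class, not how accurate either is. This step by the rule: -66.3 kcal/mol plus 11.6 kcal/mol comes to -54.7 kcal/mol; the calculation at ωB97M-V/def2-TZVP has -53.4 kcal/mol, a gap of 1.3 kcal/mol, inside the margin.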